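Exam question: what path does the step `[CH3:4][OH:9].CCOC[CH:1]=[O:2]>>[CH2:4]=[O:9].CCOC[CH2:1][OH:2]` take, and how high is its barrier?

On the left, C4 carries three hydrogens, among them H4, and the oxygen O9, which bears H9. C1 is the carbon of an aldehyde group, double-bonded to O2 and joined to a methylene group that leads on to an ethoxy group. As drawn, from left to right, this step is an uncatalysed transfer of two hydrogens from an alcohol to a carbonyl group. As drawn, H4-C1 and H9-O2 form, and H4-C4 and O9-H9 break. C4-O9 rises to a double bond and C1-O2 drops to a single bond. H4 thus passes from C4 to C1, and H9 from O9 to O2.

The forecaster reasoned that passing H4 as a hydride to a neutral carbonyl group would be hard. The forecaster argued that C1 would be weakly electrophilic until O2 took up a proton, and that H4 would be weakly hydridic until O9 lost one. It reasoned that the two motions would assist each other. The forecaster expected the motion of H9 to run somewhat ahead, since that oxygen-hydrogen bond should be the more polar one. The forecaster reasoned that the remote ether oxygen of the chain on C1 would change the barrier only slightly. The forecaster judged the height of the barrier from the rearrangement of electron density that the step would need, with no charge stabilisation. The forecaster assumed a roughly thermoneutral reaction, so the transition state should sit near the middle of the path. It expected a single stage through one transition state, with no hidden intermediate.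

What follows is electronic energy at B3LYP-D3(BJ)/def2-SVP in the gas phase wherever nothing else is named, with each barrier counted from the complex of the two partners. By bond order is meant the Wiberg bond order in the IAO basis, by charge the IAO charge.

For the four bonds to H4 and H9, at 2% of the stretch of the path in which the bonds change the electronic energy at B3LYP-D3(BJ)/def2-SVP in the gas phase is 11.4 kcal/mol above the complex of the two partners, with H4-C1 at 1.89 Å (bond order 0.06), H9-O2 at 1.63 Å (0.11), H4-C4 at 1.11 Å (0.89), O9-H9 at 0.98 Å (0.77).

Where does the transition state lie? The transition state comes at 46% of the stretch of the path in which the bonds change. The blind forecast that the transition state would be central holds: judged by how far the bond changes have come at the transition state, 50% on average (under 40% early, over 60% late), the transition state is central; the per cent of the stretch says where it lies on the way, which is another measure.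

How high is that barrier? The calculation gives a barrier of 35.9 kcal/mol in electronic energy above the complex of the two partners at ωB97M-V/def2-TZVP//B3LYP-D3(BJ)/def2-SVP in the gas phase. Beside it stands a barrier of 30.8 kcal/mol in electronic energy above the complex of the two partners at B3LYP-D3(BJ)/def2-SVP in the gas phase. The blind forecast of 36.0 kcal/mol for the barrier in electronic energy above the complex of the two partners at B3LYP-D3(BJ)/def2-SVP in the gas phase came out 5.2 kcal/mol too high.

Do the bonds change together or one after the other? Along the path H4-C4 and O9-H9 change together. The blind forecast that O9-H9 would change before H9-O2 along the path stays open: the calculation does not settle it. As for the shape of the path, the forecast that the path would run in one stage holds: the path has a single stage.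

The bonds to H4 and H9 come up again on the other side of the saddle point, where at 76% of the stretch of the path in which the bonds change the electronic energy at B3LYP-D3(BJ)/def2-SVP in the gas phase is 17.7 kcal/mol above the complex of the two partners, with H4-C1 at 1.12 Å (bond order 0.83), H9-O2 at 0.98 Å (0.74), H4-C4 at 1.74 Å (0.10), O9-H9 at 1.57 Å (0.13).

At 76% of that stretch the path is not yet at its end: the energy there lies 11.7 kcal/mol above the minimum at the product end of the path. The path closes with a reaction energy in electronic energy between the minima at the two ends of the path at B3LYP-D3(BJ)/def2-SVP in the gas phase that comes to 6.0 kcal/mol.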